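How far along its path does the saddle point of this step lie, and where does that stand among steps of its kind?

Let us start at the reactant end of the path, before any bond has started to change. The reaction as drawn is `O=c1o[cH:6][c:4](C(F)(F)F)[cH:2][cH:9]1.c1ccc([C:7]#[CH:8])nc1>>O=C1O[C@H:6]2[C:4](C(F)(F)F)=[CH:2][C@@H:9]1[C:7](c1ccccn1)=[CH:8]2`. The step drawn here, read from left to right, is a Diels-Alder reaction of a 2-pyrone with an alkyne.

Take the two molecules one at a time. The pyrone `O=c1o[cH:6][c:4](C(F)(F)F)[cH:2][cH:9]1` is a six-membered ring that holds a ring oxygen and a carbonyl carbon, and its other four ring atoms are carbons, labelled C6, C4, C2 and C9 in order round the ring from the oxygen. C6, C2 and C9 each carry one hydrogen, and C4 carries the trifluoromethyl group. Written with alternating bonds, this ring has double bonds at C9-C2 and C4-C6 and a single bond at C2-C4.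

The other molecule, `c1ccc([C:7]#[CH:8])nc1`, is an alkyne with a pyridine ring on one end. C7 is bonded to the pyridine carbon next to the ring nitrogen. C8 is the terminal carbon and carries one hydrogen. C7-C8 is the triple bond.

Now read across the arrow. Two bonds form, and no bond breaks. C9-C7 forms between the pyrone carbon bonded to the carbonyl carbon and the alkyne carbon that bears the pyridine ring. C6-C8 forms between the pyrone carbon bonded to the ring oxygen and the terminal alkyne carbon. Look at what stands around these reacting atoms: C6 is bonded to the ring oxygen and to C4 with its trifluoromethyl group, while C9 is bonded to the carbonyl carbon and to C2.

Inside the old ring, C9-C2 drops to a single bond, C4-C6 drops to a single bond, and C2-C4 rises to a double bond. C7-C8 is a double bond in the product.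

The product, `O=C1O[C@H:6]2[C:4](C(F)(F)F)=[CH:2][C@@H:9]1[C:7](c1ccccn1)=[CH:8]2`, is bicyclic. The ring oxygen and the carbonyl carbon remain as an ester bridge between C6 and C9, the trifluoromethyl group remains on C4, and the pyridine ring remains on C7.

How far a bond has come means the share that it has made of its change in Wiberg bond order between the path's two ends; energies are electronic, at B3LYP-D3(BJ)/def2-SVP, in the gas phase, counted from the complex of the two partners. 23.4 kcal/mol up to the saddle point, -34.5 kcal/mol from end to end of the path. The saddle point in numbers: C9-C7 2.65 Å (bond order 0.18) and C6-C8 1.96 Å (bond order 0.47). There the two forming bonds have come 33% of their way on the mean; in its class, 157 steps computed alike, the median is 33% and eight of ten lie between 31% and 35%: this step lies inside that span. Cut in two at their median reaction energy, -31.9 kcal/mol, these steps part so: the more downhill half has its saddle points at a median of 32%, the other half at 34%: in this class the bonds have come less far at the saddle points of the more downhill steps; this step is of the more downhill half. Its class beside two others computed alike, in the order of their median reaction energies; each gives that median and the median of how far the bonds have come at the saddle points: 281 steps of the kind a 1,3-dipolar cycloaddition of a nitrile imine to an alkene: -56.1 kcal/mol, 23%; this step's own class, 157 steps: -31.9 kcal/mol, 33%; 182 steps of the kind a loss of carbon monoxide from a pyrrole-2,3-dione to an imidoylketene: +37.8 kcal/mol, 74%. A next step of this step's class has 2 points to allow for around the class's median: eight of ten or more of its steps keep within that; less far the more downhill that next step is. At the more reliable ωB97M-V/def2-TZVP the median reaction energy for the loss of carbon monoxide from a pyrrole-2,3-dione to an imidoylketene would be about +29 kcal/mol in place of +37.8 kcal/mol.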